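Start with the groups at the reacting atoms, as drawn: `O=[S@:8]1[CH2:3][C:5](c2ccccc2Cl)=[CH:7][CH2:6][O:1]1>>O=[S:8]=[O:1].Clc1ccccc1[C:5](=[CH2:3])[CH:7]=[CH2:6]`. As drawn, from left to right, this step is a retro-hetero-Diels-Alder loss of sulfur dioxide from a sultine to a diene. The sultine is a six-membered ring, read round as S8, C3, C5, C7, C6 and O1. S8 carries an exocyclic oxygen as well as its ring oxygen O1, and the drawing fixes S8 as a stereocentre. C3 and C6 are both methylene carbons: C3 stands between S8 and C5, C6 between C7 and O1. C5 carries a phenyl ring with a chlorine ortho to the point of attachment, and C5 is doubly bonded to C7, which bears one hydrogen. On the product side stand two molecules. One is sulfur dioxide, with S8 bonded to O1 and to the second oxygen. The other is the diene, an open chain of four carbons, C3, C5, C7 and C6, with methylene ends at C3 and C6 and the chlorophenyl group on C5. C3-S8 breaks and C6-O1 breaks. No new bond joins a pair of atoms that were apart in the sultine. C3-C5 rises to a double bond, C7-C6 rises to a double bond, O1-S8 rises to a double bond, and C5-C7 drops to a single bond.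

By reaction energy is meant the difference between the separate, relaxed molecules of the two sides; only the level of the energy changes: the geometries are those of B3LYP-D3(BJ)/def2-SVP; electronic energies in the gas phase are used throughout. This step's reaction energy reads 10.9 kcal/mol at B3LYP/def2-SVP and 16.9 kcal/mol at B3LYP-D3(BJ)/def2-SVP: the reaction energy shifts by +6.0 kcal/mol. For this class (326 counted steps), the median shift is +7.7 kcal/mol, with eight of ten between +6.0 kcal/mol and +8.9 kcal/mol; among those counted, this step lies at the lower end of that span. For a further step in this class, add 7.7 kcal/mol to the value at B3LYP/def2-SVP, and the result estimates its reaction energy at B3LYP-D3(BJ)/def2-SVP, allowing 1.7 kcal/mol (how far the span above reaches from its median); what the margin covers is the shift's spread among the counted steps, not the error of either level. On this step: 10.9 kcal/mol plus 7.7 kcal/mol gives 18.6 kcal/mol; at B3LYP-D3(BJ)/def2-SVP the calculation gives 16.9 kcal/mol, a gap of 1.7 kcal/mol, inside the margin. Oxidised sulfur needs a larger basis than def2-SVP. On the same geometries the more reliable ωB97M-V/def2-TZVP gives this step a reaction energy of +10.2 kcal/mol.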